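`C#[C:5][CH:2](C[C:7](O)=[O:8])[NH2:3]`

Two bonds have to be made and two have to be given up. C7-C5 forms and O8-H3 forms; C2-C5 breaks and N3-H3 breaks. The starting molecule is `C#[C:5][CH:2](C[C:7](O)=[O:8])[NH2:3]`, and what it turns into is `[H]/[N:3]=[CH:2]/C[C:7](O)([OH:8])[C:5]#C`.

What do these four changes amount to? The ethynyl group, attached through C5, leaves C2 and arrives at the carboxyl carbon C7. The hydrogen H3 leaves the amino nitrogen N3 and arrives at the carbonyl oxygen O8. C2-N3 rises to a double bond, and C7-O8 drops to a single bond. C7 ends up carrying two hydroxyl groups and the alkyne, while C2 and N3 are left as an imine.

What shape does the saddle point take? The reacting atoms form a ring of six atoms there: C5, C2, N3, H3, O8 and C7.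

Where do the geometries come from? The saddle point and the minima on both sides of it were optimised at B3LYP-D3(BJ)/def2-SVP in the gas phase. Every other level is a single point on those same structures.

How high is the climb from the amino acid to this ring? A convention comes before any value: energies are given in electronic energy at B3LYP-D3(BJ)/def2-SVP in the gas phase, unless something else is named, and a barrier is counted from the minimum at the reactant end of the path. With that settled, the calculation gives a barrier in electronic energy above the minimum at the reactant end of the path at B3LYP-D3(BJ)/def2-SVP in the gas phase that comes to 67.0 kcal/mol. For the other end of the path it gives a reaction energy of 25.1 kcal/mol in electronic energy between the minima at the two ends of the path at B3LYP-D3(BJ)/def2-SVP in the gas phase.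

What is the answer at the level of the same name that lacks the dispersion term? The calculation then gives a barrier in electronic energy above the minimum at the reactant end of the path at B3LYP/def2-SVP//B3LYP-D3(BJ)/def2-SVP in the gas phase that comes to 68.0 kcal/mol, and beside it stands a reaction energy of 25.3 kcal/mol in electronic energy between the minima at the two ends of the path at B3LYP/def2-SVP//B3LYP-D3(BJ)/def2-SVP in the gas phase.

What does the next level in line give, with a different name before the slash and a different one behind it? The calculation yields a barrier in electronic energy above the minimum at the reactant end of the path at M06-2X/def2-TZVP//B3LYP-D3(BJ)/def2-SVP in the gas phase that comes to 70.7 kcal/mol. Set against the geometry's own level, going from B3LYP-D3(BJ)/def2-SVP to M06-2X/def2-TZVP//B3LYP-D3(BJ)/def2-SVP, in electronic energy in the gas phase, raises the barrier, counted from the minimum at the reactant end of the path, by 3.7 kcal/mol. For the two ends of the path this level gives a reaction energy of 23.7 kcal/mol in electronic energy between the minima at the two ends of the path at M06-2X/def2-TZVP//B3LYP-D3(BJ)/def2-SVP in the gas phase.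

One level remains, with the same name behind the slash. How much does the number move here? The calculation gives a barrier in electronic energy above the minimum at the reactant end of the path at ωB97M-V/def2-TZVP//B3LYP-D3(BJ)/def2-SVP in the gas phase that comes to 69.3 kcal/mol. The product end of the path comes with a reaction energy of 24.4 kcal/mol in electronic energy between the minima at the two ends of the path at ωB97M-V/def2-TZVP//B3LYP-D3(BJ)/def2-SVP in the gas phase. As for the distance from the starting value, going from B3LYP-D3(BJ)/def2-SVP to ωB97M-V/def2-TZVP//B3LYP-D3(BJ)/def2-SVP, in electronic energy in the gas phase, raises the barrier, counted from the minimum at the reactant end of the path, by 2.3 kcal/mol.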